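How does `CCOC(=O)[C:2]#[N+:3][S-:5].CCN(C)[C:6]#[N:9]>>CCOC(=O)[c:2]1[n:3][s:5][c:6](N(C)CC)[n:9]1` get from two separate molecules to a ring, and what does the climb look like?

Two bonds have to form, C2-N9 and S5-C6, and the drawing marks no bond that has to break outright. C2-N3 and N9-C6 are each drawn triple on the left, and both stay in place as ring bonds on the right. The product `CCOC(=O)c1nsc(N(C)CC)n1` holds a five-membered ring.

The step drawn here, read from left to right, is a 1,3-dipolar cycloaddition of a nitrile sulfide to a cyano group. Partner A is `CCOC(=O)[C:2]#[N+:3][S-:5]`, which bears C2, N3 and S5, and partner B is `CCN(C)[C:6]#[N:9]`, which bears C6 and N9. In partner A, C2 is joined to N3 and N3 to S5, with the formal positive charge on N3 and the formal negative charge on S5. C2 also bears the ester group. In partner B, C6 bears a nitrogen with an ethyl and a methyl group, and N9 stands at the open end of the chain. So each partner brings two reacting ends, and the ends pair up as C2 with N9 and S5 with C6.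

Three questions stay open: how long are the new bonds at the transition state, how do the charges on the reacting atoms shift, and how high is the climb?

Take the geometry. The optimised saddle point has lengths of 1.92 Å for C2-N9 and 3.14 Å for S5-C6 at the transition state. The finished ring has a C2-N9 distance of 1.36 Å at the product end of the path and an S5-C6 distance of 1.77 Å.

A word on terms before going on: by bond order is meant the Wiberg bond order in the IAO basis, by charge the IAO charge, at B3LYP-D3(BJ)/def2-SVP. Which of the two new bonds has come further? The saddle point shows C2-N9 with a bond order of 0.38 at the transition state and S5-C6 with a bond order of 0.10. C2-N9 has covered 30% of the way to its product bond order, and S5-C6 has covered 9% of the way to its product bond order. Along the path S5-C6 lags behind C2-N9. The two forming bonds have made 20% of their change in bond order on average at the transition state, and the saddle point is early. The saddle point has a single imaginary frequency of 333i cm-1, and C2-N9 makes up 80% of the stretching of the two forming bonds in the imaginary mode. The path has a single stage.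

Now the atoms of the pair that has moved on. The path starts with a charge of 0.08 e on C2 at the reactant end of the path and a charge of -0.34 e on N9. The saddle point carries a charge of 0.12 e on C2 at the transition state and a charge of -0.25 e on N9.

For energies, the setting, unless another is named: electronic energy, ωB97M-V/def2-TZVP//B3LYP-D3(BJ)/def2-SVP, the gas phase, with a barrier measured from the separated molecules. What does it cost to bend each partner into its shape at the saddle point? Here the electronic distortion energy of partner B at B3LYP-D3(BJ)/def2-SVP in the gas phase, 1.6 kcal/mol, is smaller than that of partner A, 13.6 kcal/mol. The two bent partners then meet with an electronic interaction energy of -13.7 kcal/mol between the two distorted partners at the transition state at B3LYP-D3(BJ)/def2-SVP in the gas phase.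

How high, then, is the climb? The calculation gives a barrier of 5.7 kcal/mol in electronic energy above the separated molecules at ωB97M-V/def2-TZVP//B3LYP-D3(BJ)/def2-SVP in the gas phase. And where does the step end? It closes with a reaction energy that comes to -69.6 kcal/mol in electronic energy between the separate, relaxed molecules of the two sides at ωB97M-V/def2-TZVP//B3LYP-D3(BJ)/def2-SVP in the gas phase.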